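`C[N-:6][N+:9]#[C:1]c1ccccc1.FC(F)(F)[C:2]#[N:4]`

Two bonds must be made, C1-N4 and N6-C2, in the reaction `C[N-:6][N+:9]#[C:1]c1ccccc1.FC(F)(F)[C:2]#[N:4]>>C[n:6]1[n:9][c:1](-c2ccccc2)[n:4][c:2]1C(F)(F)F`. The step drawn here, read from left to right, is a 1,3-dipolar cycloaddition of a nitrile imine to a cyano group. Partner A is `C[N-:6][N+:9]#[C:1]c1ccccc1`, which bears C1, N6 and N9, and partner B is `[N:4]#[C:2]C(F)(F)F`, which bears C2 and N4. The product is a five-membered ring. Nothing has to break outright, and the drawn triple bonds C1-N9 and N4-C2 both end up as bonds of that ring. C1 carries the phenyl ring, N6 the methyl group and C2 the trifluoromethyl group, while N6 bears the formal negative charge and N9 the formal positive charge. Each new bond therefore joins an end of partner A to an end of partner B. Three questions follow from the drawing. How far have the new bonds come at the transition state, what happens meanwhile to the two triple bonds, and which partner gives electrons to the other? By bond order is meant the Wiberg bond order in the IAO basis, by charge the IAO charge, at B3LYP-D3(BJ)/def2-SVP. The optimised transition state has 2.40 Å for C1-N4 and 2.15 Å for N6-C2 at the transition state, and these bonds end with a C1-N4 distance of 1.37 Å at the product end of the path and an N6-C2 distance of 1.36 Å. In terms of bonding, the saddle point carries a C1-N4 bond order of 0.17 at the transition state and an N6-C2 bond order of 0.26. The two drawn triple bonds stand there with a C1-N9 bond order of 2.14 and an N4-C2 bond order of 2.64. C1-N4 has covered 12% of the way to its product bond order, and N6-C2 has covered 18% of the way to its product bond order. On average the two forming bonds stand at 15% of their change in bond order, and the transition state is early. Does the path pass through any intermediate stage? Here along the path the bonds change in one stage. Now the direction of electron flow. The orbital energies offer two pairings, and the gap from the HOMO of partner B to the LUMO of partner A at B3LYP-D3(BJ)/def2-SVP, 9.5 eV, is larger than the gap from the HOMO of partner A to the LUMO of partner B at B3LYP-D3(BJ)/def2-SVP, 4.4 eV. At the transition state, partner A has given up 0.19 e of charge at the transition state, and partner B has taken up 0.19 e of charge at the transition state. Atom by atom, N6 carries a charge of -0.32 e on N6 at the reactant end of the path and a charge of -0.24 e on N6 at the transition state, and N4 carries a charge of -0.20 e on N4 at the reactant end of the path and a charge of -0.27 e on N4 at the transition state. What remains is the energy of the step. What follows is electronic energy at ωB97X-D/def2-TZVP on geometries from B3LYP-D3(BJ)/def2-SVP in the gas phase, with each barrier counted from the complex of the two partners, wherever nothing else is named. How high is the climb to the saddle point? The calculation gives a barrier of 6.3 kcal/mol above the complex of the two partners, in electronic energy at ωB97X-D/def2-TZVP//B3LYP-D3(BJ)/def2-SVP in the gas phase. Where does the step end? The closed ring lies at the end of the path, with a reaction energy that comes to -91.0 kcal/mol between the minima at the two ends of the path, in electronic energy at ωB97X-D/def2-TZVP//B3LYP-D3(BJ)/def2-SVP in the gas phase.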